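`C/[N:3]=[N+:5](\C)[N-:4]C(=O)C(F)(F)F.C/[CH:2]=[CH:1]/CC#N`

The two reactions differ in one group, the substituent on C1 of the partner that carries the carbon-carbon double bond: cyanomethyl in `C/[CH:2]=[CH:1]/CC#N`, methoxy in `C/[CH:2]=[CH:1]/OC`. The other partner, `C/[N:3]=[N+:5](\C)[N-:4]C(=O)C(F)(F)F`, is common to both, and C2 bears a methyl group in each. In the methoxy member an oxygen is bonded directly to C1; in the cyanomethyl member a methylene carbon is, with the cyano group one atom out. In each member N3-C2 and N4-C1 form, C2-C1 drops to a single bond, N3-N5 drops to a single bond, and a ring of five atoms closes. The varied group sits on C1, an atom that gains a bond, next to C2, which gains the other.

What has to be known? How high is the barrier for each member, what happens at C1 in each transition state, and what happens at C2, one atom from the group? And where does each step end?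

Energies come in here, and for them the level is ωB97M-V/def2-TZVP//B3LYP-D3(BJ)/def2-SVP in the gas phase and the energies are given in electronic energy, unless something else is named; a barrier is counted from the separated molecules. For the barriers themselves, going from the methoxy member to the cyanomethyl member raises the barrier in electronic energy above the separated molecules at ωB97M-V/def2-TZVP//B3LYP-D3(BJ)/def2-SVP in the gas phase by 2.2 kcal/mol, from 6.8 kcal/mol to 9.0 kcal/mol. What do the same structures give at the level of their own optimisation? The barrier in electronic energy above the separated molecules at B3LYP-D3(BJ)/def2-SVP in the gas phase for the methoxy member, -1.0 kcal/mol, is lower than that for the cyanomethyl member, 0.9 kcal/mol.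

Two pairs of energies leave the bonds unexamined, and the bonds are what has to be looked at next. For them, by bond order is meant the Wiberg bond order in the IAO basis, at B3LYP-D3(BJ)/def2-SVP. The group stands on C1, and the bond at that atom is the one to ask about. How far has N4-C1 come in each member? The share of its change in bond order that N4-C1 has made at the transition state of the methoxy member, 29%, is smaller than that at the transition state of the cyanomethyl member, 39%. And N3-C2, at the neighbouring carbon? The share of its change in bond order that N3-C2 has made at the transition state of the methoxy member, 42%, and that at the transition state of the cyanomethyl member, 46%, are about the same.

How do the two new bonds stand on average? The mean share of their change in bond order that the two forming bonds have made at the transition state of the cyanomethyl member, 43%, is larger than that at the transition state of the methoxy member, 36%. How evenly do they change? The synchronicity at the transition state of the methoxy member, 0.81, is smaller than that at the transition state of the cyanomethyl member, 0.92. Where on the path does each transition state lie? The transition state of the methoxy member is early, while the transition state of the cyanomethyl member is central.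

Where does each step end, with the ring closed? The reaction energy in electronic energy between the separate, relaxed molecules of the two sides at ωB97M-V/def2-TZVP//B3LYP-D3(BJ)/def2-SVP in the gas phase for the cyanomethyl member, -49.7 kcal/mol, is lower than that for the methoxy member, -47.6 kcal/mol.

Does the share of N4-C1 go along with the barrier in this pair?

In this pair the lower barrier in electronic energy above the separated molecules at ωB97M-V/def2-TZVP//B3LYP-D3(BJ)/def2-SVP in the gas phase goes with the smaller share of its change in bond order that N4-C1 has made at the transition state.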